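I start with the drawing: `CO[C:5]([CH:1]=[CH2:9])=[CH2:6].O=C1C=C(F)C(=O)[CH:2]=[CH:4]1>>CO[C:5]1=[CH:1][CH2:9][C@H:4]2C(=O)C=C(F)C(=O)[C@H:2]2[CH2:6]1`. The methoxy group sits on C5. C5 is double-bonded to C6, a methylene end, and single-bonded to C1. C1 is double-bonded to C9, the other methylene end. The second molecule is a six-membered ring with two carbonyl groups. C2 and C4 share one carbon-carbon double bond of that ring, and each is joined to a carbonyl carbon. The fluorine sits on the other carbon-carbon double bond.

As drawn, from left to right, this step is a Diels-Alder reaction.

Two bonds form: C9-C4 and C6-C2. C1-C5 rises to a double bond. C9-C1 drops to a single bond. C5-C6 drops to a single bond. C4-C2 drops to a single bond. The saddle point is exo, with the reacting atoms in a ring of six.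

The forecaster reasoned that the methoxy group would raise the highest occupied orbital of the diene. The forecaster argued that the two carbonyl groups would pull electron density from C2 and C4. The fluorine should lower the empty orbital of the ring. That pairing should give a low barrier. Trading two pi bonds for two sigma bonds should release a great deal of energy. The lost conjugation of the ring should reduce that gain somewhat.

Now I need a number. The level is ωB97M-V/def2-TZVP//B3LYP-D3(BJ)/def2-SVP in the gas phase, the energies are given in electronic energy and a barrier is counted from the separated molecules, unless something else is named. The calculation gives a barrier of 16.8 kcal/mol above the separated molecules, in electronic energy at ωB97M-V/def2-TZVP//B3LYP-D3(BJ)/def2-SVP in the gas phase. On the height of the climb, the blind forecast of 14.0 kcal/mol for the barrier in electronic energy above the separated molecules at ωB97M-V/def2-TZVP//B3LYP-D3(BJ)/def2-SVP in the gas phase turned out 2.8 kcal/mol too low.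

Where do I start the count? So far I count from the separated molecules. The other start is the complex of the two partners. From there I get a barrier of 22.4 kcal/mol above the complex of the two partners, in electronic energy at ωB97M-V/def2-TZVP//B3LYP-D3(BJ)/def2-SVP in the gas phase. Next I want the distance between the two zeros. Counted from the complex of the two partners the barrier in electronic energy at B3LYP-D3(BJ)/def2-SVP in the gas phase is 8.3 kcal/mol higher than counted from the separated molecules. One caution: in a basis of this size each partner borrows the other's basis functions once the two are close, which lowers the complex and the transition state by a few kcal/mol against the separated molecules (basis-set superposition).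

Now I keep the geometries and change the method.

The barrier in electronic energy above the separated molecules in the gas phase, always with the saddle point and the minima on both sides as optimised at B3LYP-D3(BJ)/def2-SVP, comes to 9.8 kcal/mol at B3LYP-D3(BJ)/def2-SVP, 19.7 kcal/mol at B3LYP/6-31G(d), 13.0 kcal/mol at B3LYP-D3(BJ)/def2-TZVP, 7.6 kcal/mol at PBE0-D3(BJ)/def2-SVP and 16.8 kcal/mol at ωB97M-V/def2-TZVP. I take the shifts one at a time. I note that going from B3LYP-D3(BJ)/def2-SVP to B3LYP/6-31G(d)//B3LYP-D3(BJ)/def2-SVP, in electronic energy in the gas phase, raises the barrier, counted from the separated molecules, by 9.9 kcal/mol. Next, going from B3LYP-D3(BJ)/def2-SVP to B3LYP-D3(BJ)/def2-TZVP//B3LYP-D3(BJ)/def2-SVP, in electronic energy in the gas phase, raises the barrier, counted from the separated molecules, by 3.2 kcal/mol. Then going from B3LYP-D3(BJ)/def2-SVP to PBE0-D3(BJ)/def2-SVP//B3LYP-D3(BJ)/def2-SVP, in electronic energy in the gas phase, lowers the barrier, counted from the separated molecules, by 2.2 kcal/mol.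

The continuum media come last. I note that going from the gas phase to a conductor-like polarizable continuum model of acetonitrile at B3LYP-D3(BJ)/def2-SVP, in electronic energy, moves the barrier, counted from the separated molecules, by 0.9 kcal/mol: the two values count as about the same. Next, going from the gas phase to the SMD (solvation model based on density) continuum model of acetonitrile at B3LYP-D3(BJ)/def2-SVP, in electronic energy, moves the barrier, counted from the separated molecules, by 0.8 kcal/mol: the two values count as about the same. I change the medium once again: going from the gas phase to a conductor-like polarizable continuum model of toluene at B3LYP-D3(BJ)/def2-SVP, in electronic energy, moves the barrier, counted from the separated molecules, by 0.5 kcal/mol: the two values count as about the same. Then going from the gas phase to the SMD (solvation model based on density) continuum model of toluene at B3LYP-D3(BJ)/def2-SVP, in electronic energy, moves the barrier, counted from the separated molecules, by 0.0 kcal/mol: the two values count as about the same.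

Where does the step lead? The path ends with a reaction energy of -35.0 kcal/mol between the minima at the two ends of the path, in electronic energy at ωB97M-V/def2-TZVP//B3LYP-D3(BJ)/def2-SVP in the gas phase. I also have a reaction energy of -30.9 kcal/mol between the minima at the two ends of the path, in electronic energy at B3LYP-D3(BJ)/def2-SVP in the gas phase. The step shows a reaction energy of -45.5 kcal/mol between the separate, relaxed molecules of the two sides, in electronic energy at ωB97M-V/def2-TZVP//B3LYP-D3(BJ)/def2-SVP in the gas phase. The blind forecast of -28.0 kcal/mol for the reaction energy in electronic energy between the separate, relaxed molecules of the two sides at ωB97M-V/def2-TZVP//B3LYP-D3(BJ)/def2-SVP in the gas phase turned out 17.5 kcal/mol too high.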